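Reading the drawing first: `Br[C:1]([CH:3]=[CH2:9])=[CH2:4].CC(C)(C)C[CH:6]=[O:7]>>CC(C)(C)C[C@H:6]1[CH2:9][CH:3]=[C:1](Br)[CH2:4][O:7]1`. On the diene, C1 carries the bromine and stands between C3 and C4, while C4 and C9 are the two methylene ends. On the aldehyde, C6 bears the neopentyl group and a hydrogen, and O7 is its double-bonded oxygen.

The step drawn here, read from left to right, is a hetero-Diels-Alder reaction of a diene with a heterodienophile.

Bond bookkeeping from the drawing: C9-C6 forms and C4-O7 forms, closing a six-membered ring that holds O7. C3-C1 rises to a double bond, and the bromine stays on C1. C9-C3 drops to a single bond, C1-C4 drops to a single bond, and C6-O7 drops to a single bond. The transition state is the endo one, with neopentyl as the reference group, and its reacting atoms form a ring of six.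

What should the climb cost? The forecaster reasoned that the aldehyde had no acid to activate it. It reasoned that no strong electronic mismatch would lower the barrier either. The barrier should then sit close to that of a plain uncatalysed addition of an unactivated aldehyde. For the overall energy, the forecaster reasoned that trading one carbon-carbon pi bond and one carbon-oxygen pi bond for two new sigma bonds would pay. The forecaster thought the strong carbonyl pi bond would keep the gain clearly smaller than in an all-carbon cycloaddition.

Now the energies. What follows is electronic energy at ωB97M-V/def2-TZVP on geometries from B3LYP-D3(BJ)/def2-SVP in the gas phase, with each barrier counted from the separated molecules, wherever nothing else is named. The saddle point of this step shows a barrier that comes to 26.9 kcal/mol in electronic energy above the separated molecules at ωB97M-V/def2-TZVP//B3LYP-D3(BJ)/def2-SVP in the gas phase. On that climb, the blind forecast of 30.0 kcal/mol for the barrier in electronic energy above the separated molecules at ωB97M-V/def2-TZVP//B3LYP-D3(BJ)/def2-SVP in the gas phase was 3.1 kcal/mol too high.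

Next, the kinds of energy, one at a time. Zero-point energy is the vibrational energy a molecule keeps even at absolute zero. With that term included, the step has a barrier that comes to 29.2 kcal/mol in electronic energy with zero-point energy above the separated molecules at ωB97M-V/def2-TZVP//B3LYP-D3(BJ)/def2-SVP in the gas phase. Enthalpy brings a barrier that comes to 28.4 kcal/mol in enthalpy above the separated molecules at ωB97M-V/def2-TZVP//B3LYP-D3(BJ)/def2-SVP in the gas phase. Harmonic free energy gives a barrier that comes to 42.3 kcal/mol in free energy (harmonic, 1 atm) above the separated molecules at ωB97M-V/def2-TZVP//B3LYP-D3(BJ)/def2-SVP in the gas phase. Grimme's treatment of the low modes gives a barrier that comes to 43.4 kcal/mol in free energy (low modes after Grimme, 1 atm) above the separated molecules at ωB97M-V/def2-TZVP//B3LYP-D3(BJ)/def2-SVP in the gas phase. A change of standard state brings a barrier that comes to 40.4 kcal/mol in free energy (harmonic, 1 M) above the separated molecules at ωB97M-V/def2-TZVP//B3LYP-D3(BJ)/def2-SVP in the gas phase. The low-mode version of that one is a barrier that comes to 41.5 kcal/mol in free energy (low modes after Grimme, 1 M) above the separated molecules at ωB97M-V/def2-TZVP//B3LYP-D3(BJ)/def2-SVP in the gas phase.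

Then the starting point of the count. The two partners also form a complex, and that minimum at the reactant end is a zero of its own. Taken from there, the step shows a barrier that comes to 30.4 kcal/mol in electronic energy above the complex of the two partners at ωB97M-V/def2-TZVP//B3LYP-D3(BJ)/def2-SVP in the gas phase. Its free-energy counterpart is a barrier that comes to 35.4 kcal/mol in free energy (harmonic, 1 M) above the complex of the two partners at ωB97M-V/def2-TZVP//B3LYP-D3(BJ)/def2-SVP in the gas phase.

Last, where the step leads. The path closes with a reaction energy that comes to -22.6 kcal/mol in electronic energy between the minima at the two ends of the path at ωB97M-V/def2-TZVP//B3LYP-D3(BJ)/def2-SVP in the gas phase. The method used for the geometries has a reaction energy that comes to -20.5 kcal/mol in electronic energy between the minima at the two ends of the path at B3LYP-D3(BJ)/def2-SVP in the gas phase. The separated molecules show a reaction energy that comes to -27.8 kcal/mol in electronic energy between the separate, relaxed molecules of the two sides at ωB97M-V/def2-TZVP//B3LYP-D3(BJ)/def2-SVP in the gas phase. The blind forecast of -17.0 kcal/mol for the reaction energy in electronic energy between the separate, relaxed molecules of the two sides at ωB97M-V/def2-TZVP//B3LYP-D3(BJ)/def2-SVP in the gas phase was 10.8 kcal/mol too high.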